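Two bonds have to be made in `C[N:4]=[N+:5]=[N-:1].C/[CH:7]=[CH:6]\[N+](=O)[O-]>>C[N:4]1[N:5]=[N:1][C@H:6]([N+](=O)[O-])[C@@H:7]1C`: N4-C7 and N1-C6. The drawing shows no bond that has to be broken outright, while C7-C6 and N4-N5 each drop to a single bond. In `C[N:4]=[N+:5]=[N-:1]` the chain of three nitrogens runs N4, N5, N1: N4 carries the group and N1 is the free end. In `C/[CH:7]=[CH:6]\[N+](=O)[O-]` the nitro group stands on C6 and a methyl group on C7. So N1 goes to the carbon with the nitro group, N4 goes to the carbon with the methyl group, and a ring of five atoms closes.

The one change sits on N4, an atom that takes on a new bond. The methyl group of `C[N:4]=[N+:5]=[N-:1]` is replaced by the 2-chlorophenyl group of `[N-:1]=[N+:5]=[N:4]c1ccccc1Cl`. The chlorine sits on the ring carbon next to the one bonded to N4. The partner `C/C=C\[N+](=O)[O-]` stays the same in both reactions.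

That leaves three plain questions. How high is the barrier with each group on N4? How far has each new bond come at the transition state? Where does each reaction end?

For the energies, the level is ωB97M-V/def2-TZVP//B3LYP-D3(BJ)/def2-SVP in the gas phase, the energies are given in electronic energy and a barrier is counted from the separated molecules, unless something else is named. Starting with the barrier, going from the methyl member to the 2-chlorophenyl member lowers the barrier in electronic energy above the separated molecules at ωB97M-V/def2-TZVP//B3LYP-D3(BJ)/def2-SVP in the gas phase by 2.1 kcal/mol, from 16.8 kcal/mol to 14.7 kcal/mol.

Now the transition states themselves. For these, by bond order is meant the Wiberg bond order in the IAO basis, by charge the IAO charge, at B3LYP-D3(BJ)/def2-SVP. The group stands on N4. The bond to ask about next is N4-C7, then N1-C6, and then the charges on the four atoms that join up. Setting the two saddle points side by side, the two members are about the same in the share of its change in bond order that N4-C7 has made, the share of its change in bond order that N1-C6 has made, the charge on N4, the charge on N1, the charge on C7 and the charge on C6, all at the transition state.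

How do the two new bonds stand against each other when the aryl group is on N4? Here N4-C7 and N1-C6 are about equally far along at the transition state of the 2-chlorophenyl member. And where on the path do the two saddle points sit? In the calculation, the transition state is early in both members.

The two reactions end at the rings `C[C@H]1[C@@H]([N+](=O)[O-])N=NN1C` and `C[C@H]1[C@@H]([N+](=O)[O-])N=NN1c1ccccc1Cl`. Comparing these ends with their starting molecules, the reaction energy in electronic energy between the separate, relaxed molecules of the two sides at ωB97M-V/def2-TZVP//B3LYP-D3(BJ)/def2-SVP in the gas phase for the methyl member, -31.1 kcal/mol, and that for the 2-chlorophenyl member, -31.9 kcal/mol, are about the same.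

Back to the barriers once again, the barrier in electronic energy above the separated molecules at B3LYP-D3(BJ)/def2-SVP in the gas phase for the 2-chlorophenyl member, 10.3 kcal/mol, is lower than that for the methyl member, 11.6 kcal/mol.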